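`CCc1cccc([C:1]#[N+:8][S-:7])c1.CO[CH:4]=[CH2:3]>>CCc1cccc([C:1]2=[N:8][S:7][CH2:3][C@@H:4]2OC)c1`

`CCc1cccc([C:1]#[N+:8][S-:7])c1.C[CH:4]=[CH2:3]>>CCc1cccc([C:1]2=[N:8][S:7][CH2:3][C@@H:4]2C)c1`

The two reactions drawn here belong to one class: read from left to right, each is a 1,3-dipolar cycloaddition of a nitrile sulfide to an alkene.

The nitrile sulfide is the same in the methoxy member and the methyl member: a benzene ring carries an ethyl group and, meta to it, the carbon C1. C1 is triple-bonded to N8, and N8 is bonded to S7, with a formal positive charge on N8 and a formal negative charge on S7. The second molecule in each reaction is an alkene with a terminal methylene carbon, C3, double-bonded to C4, a carbon that bears one hydrogen and one substituent. Two bonds form in both reactions: C1-C4 and S7-C3. No bond breaks. C4-C3 drops to a single bond, and C1-N8, drawn triple in the nitrile sulfide, is drawn double in the product. The one group that differs is the substituent on C4, an atom that takes part in the new bond C1-C4: in the methoxy member, C4 carries a methoxy group through its oxygen, and in the methyl member, it carries a methyl group. Each product contains a five-membered ring of one sulfur, one nitrogen and three carbon atoms, and the formal charges are gone. Around this ring, C1 is double-bonded to N8, N8 is bonded to S7, S7 to the methylene carbon C3, and C3 to C4, which closes back to C1. The ethylphenyl group stays on C1, and C4, drawn as a stereocentre, keeps its methoxy or methyl group.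

Every barrier below is an electronic energy at B3LYP-D3(BJ)/def2-SVP; the two barriers have the same kind of zero: the separated molecules; gaps of 1.0 kcal/mol or less are left uncalled; no structure is optimised anew in the solvent model: the geometries are the gas-phase ones. The methoxy member's barrier stands at 8.3 kcal/mol and the methyl member's at 6.4 kcal/mol in the gas phase; the gap is 1.9 kcal/mol, and the lower barrier is the methyl member's. The barriers in a conductor-like polarizable continuum model of toluene are 10.1 kcal/mol for the methoxy member and 7.7 kcal/mol for the methyl member; between the two lies a gap of 2.4 kcal/mol, the methyl member being the lower. Between the gas phase and the conductor-like model of toluene the two barriers move by +1.8 kcal/mol (the methoxy member) and +1.3 kcal/mol (the methyl member); taken as the methyl member's barrier less the methoxy member's, the gap is -1.9 kcal/mol in the gas phase and -2.4 kcal/mol in the conductor-like model of toluene, a move of 0.5 kcal/mol. Across 522 counted pairs of 364 reactions in this class, by size, the median move is 1.5 kcal/mol for a barrier and 0.3 kcal/mol for a gap, and eight gaps of ten move by 0.6 kcal/mol or less; the order that is called in the gas phase, in 284 pairs, stands in the conductor-like model of toluene in 258, is turned round in none and is too close to call in 26; this pair is among those counted. If a further pair of this class is in question, the gap in the gas phase stands for the gap in the conductor-like model of toluene, give or take 0.6 kcal/mol in eight cases of ten; a barrier by itself moves by 1.5 kcal/mol in the median, at least twice as far as a gap (0.3 kcal/mol); what is counted is what the change of medium does to a pair's gap, not the error of the continuum model. For this pair the gap's move is 0.5 kcal/mol: within the 0.6 kcal/mol that covers eight cases of ten; the pair's order holds: the methyl member has the lower barrier in the gas phase and in the conductor-like model of toluene.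

How often such an estimate holds was counted on some computed cases of the class; for further cases it may hold less often.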